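`CC(C)(C)[C:5](=[O:2])[CH2:6][OH:1]`

The two reactions differ in one group only, the substituent on C5: a tert-butyl group in `CC(C)(C)[C:5](=[O:2])[CH2:6][OH:1]` and a trans diazenyl group in `[H]/N=N/[C:5](=[O:2])[CH2:6][OH:1]`. C5 is itself a reacting atom. It is the carbonyl carbon of the reactant, bonded to O2 and to C6, and in the product it bears H6. The labelled reaction of the tert-butyl member is `CC(C)(C)[C:5](=[O:2])[CH2:6][OH:1]>>CC(C)(C)[CH:5]([OH:2])[CH:6]=[O:1]`. Read off the drawn structures, four bonds to hydrogen change: C5-H6 forms, O2-H1 forms, C6-H6 breaks and O1-H1 breaks. In the reactant C5-O2 is a double bond and C6-O1 a single one; in the product the roles are exchanged. The reacting atoms form a ring of six atoms at the saddle point.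

What does the exchange of the group on C5 do to the barrier? Which of the four bonds to hydrogen responds to it, and where does charge sit on the ring atoms?

On conventions, what follows is electronic energy at B3LYP-D3/TZVP in the gas phase wherever nothing else is named, with each barrier counted from the reactant as the data set optimised it on its own. The energies are the RGD1 data set's own, at B3LYP-D3/TZVP; the set assigned each saddle point to its reaction with a trained classifier and reports no path followed from any of them at a DFT level; bond orders and charges are ours, at B3LYP-D3(BJ)/def2-SVP on the data set's geometries. For the barrier, the calculation gives the following: going from the tert-butyl member to the diazenyl (trans) member raises the barrier in electronic energy at B3LYP-D3/TZVP in the gas phase (above the reactant as the data set optimised it on its own) by 4.4 kcal/mol, from 38.5 kcal/mol to 42.9 kcal/mol. For the two sides of the step, the calculation finds that the reaction energy in electronic energy at B3LYP-D3/TZVP in the gas phase (between the molecules of the two sides, each as the data set optimised it on its own) for the diazenyl (trans) member, 1.0 kcal/mol, is higher than that for the tert-butyl member, -0.9 kcal/mol.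

Now the two saddle points. For what comes next, charges are IAO charges and bond orders are Wiberg bond orders in the IAO basis, at B3LYP-D3(BJ)/def2-SVP on the data set's geometries. The varied group stands on C5. The bond to ask about at that atom is C5-H6, with its counterpart C6-H6. In the calculation, the two members are about the same in the C5-H6 distance, the O2-H1 distance, the C6-H6 distance, the charge on C6, the charge on H1 and the charge on O2, all at the transition state. The remaining bond is O1-H1, and here the calculation finds that O1-H1 at the transition state of the tert-butyl member, 1.66 Å, is shorter than that bond at the transition state of the diazenyl (trans) member, 1.87 Å.

How far has each bond come within each member? For the tert-butyl group, O2-H1 is further along than C5-H6 at the transition state of the tert-butyl member, and O1-H1 is further along than C6-H6 at the transition state of the tert-butyl member. On the two oxygen-hydrogen bonds of this member, O1-H1 and O2-H1 are about equally far along at the transition state of the tert-butyl member; overall, the transition state of the tert-butyl member is central. For the diazenyl group, at the transition state of the diazenyl (trans) member, C5-H6 is less advanced than O2-H1, and at the transition state of the diazenyl (trans) member, C6-H6 is less advanced than O1-H1. Again on the two oxygen-hydrogen bonds, at the transition state of the diazenyl (trans) member, O1-H1 and O2-H1 are about equally far along; overall, the transition state of the diazenyl (trans) member is late.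

The charges come next, beginning at the substituted atom. According to the calculation, the charge on C5 at the transition state of the diazenyl (trans) member, 0.33 e, is more positive than that at the transition state of the tert-butyl member, 0.27 e. For the hydrogen shared between the two carbons, the charge on H6 at the transition state of the tert-butyl member, 0.11 e, is more negative than that at the transition state of the diazenyl (trans) member, 0.15 e. At the oxygen that gives up H1, the charge on O1 at the transition state of the tert-butyl member, -0.59 e, is more negative than that at the transition state of the diazenyl (trans) member, -0.55 e.

Which charge at the transition state goes with the barrier in this pair?

In this pair the lower barrier in electronic energy at B3LYP-D3/TZVP in the gas phase goes with the more negative charge on O1 at the transition state.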